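`CC(C)[O:7][C:5]1(CC(=O)C(F)(F)F)[N:3]=[N:4]1`

The bonds to look at are C5-N3 and C5-N4, the two ring bonds that tie C5 to the nitrogen atoms in `CC(C)[O:7][C:5]1(CC(=O)C(F)(F)F)[N:3]=[N:4]1>>CC(C)[O:7][C:5]CC(=O)C(F)(F)F.[N:3]#[N:4]`. Both break in this step. N3-N4 is drawn as a double bond in the ring and as a triple bond in the dinitrogen that leaves. The reactant holds a three-membered ring. C5 also carries O7, the oxygen of the isopropyl ether, and a methylene group joined to a ketone with a trifluoromethyl group. In the product, C5 has two neighbours, O7 and that methylene carbon.

The step drawn here, read from left to right, is a loss of dinitrogen from a diazirine to a carbene.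

How high is the saddle point between these two ends? Is that height one number, or does it shift with the kind of energy we quote? And where does the step land once the dinitrogen has gone?

Anyone planning a reaction needs to know which figure is being quoted, so the way of counting comes first. For the starting figure, unless something else is named, barriers are counted from the reactant at its lowest located minimum and given in electronic energy, in the gas phase, at ωB97M-V/def2-TZVP//B3LYP-D3(BJ)/def2-SVP. On that footing the step faces a 30.7 kcal/mol barrier above the reactant at its lowest located minimum, in electronic energy at ωB97M-V/def2-TZVP//B3LYP-D3(BJ)/def2-SVP in the gas phase.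

The first correction to bring in is zero-point energy. With it, the step faces a 29.2 kcal/mol barrier above the reactant at its lowest located minimum, in electronic energy with zero-point energy at ωB97M-V/def2-TZVP//B3LYP-D3(BJ)/def2-SVP in the gas phase.

Heat comes in next. The enthalpy of activation is the heat taken up in going from the reactant to the saddle point at constant pressure. The step shows a 29.2 kcal/mol barrier above the reactant at its lowest located minimum, in enthalpy at ωB97M-V/def2-TZVP//B3LYP-D3(BJ)/def2-SVP in the gas phase. At B3LYP-D3(BJ)/def2-SVP in the gas phase, enthalpy in place of electronic energy lowers the barrier, counted from the reactant at its lowest located minimum, by 1.5 kcal/mol.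

Free energy comes after that, and it comes in four versions. The plain harmonic version gives a 30.1 kcal/mol barrier above the reactant at its lowest located minimum, in free energy (harmonic, 1 atm) at ωB97M-V/def2-TZVP//B3LYP-D3(BJ)/def2-SVP in the gas phase. At B3LYP-D3(BJ)/def2-SVP in the gas phase, free energy (harmonic, 1 atm) in place of electronic energy moves the barrier, counted from the reactant at its lowest located minimum, by 0.6 kcal/mol: the two values count as about the same.

The standard state is the next thing to change on that version. The switch brings a 30.1 kcal/mol barrier above the reactant at its lowest located minimum, in free energy (harmonic, 1 M) at ωB97M-V/def2-TZVP//B3LYP-D3(BJ)/def2-SVP in the gas phase.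

The low modes can also be handled by the scheme of Grimme. Handled that way, the step shows a 29.4 kcal/mol barrier above the reactant at its lowest located minimum, in free energy (low modes after Grimme, 1 atm) at ωB97M-V/def2-TZVP//B3LYP-D3(BJ)/def2-SVP in the gas phase. At B3LYP-D3(BJ)/def2-SVP in the gas phase, free energy (low modes after Grimme, 1 atm) in place of electronic energy lowers the barrier, counted from the reactant at its lowest located minimum, by 1.3 kcal/mol.

The standard state can be switched on this version too. That switch brings a 29.4 kcal/mol barrier above the reactant at its lowest located minimum, in free energy (low modes after Grimme, 1 M) at ωB97M-V/def2-TZVP//B3LYP-D3(BJ)/def2-SVP in the gas phase.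

Now for the other end of the path, the carbene and the dinitrogen set against the reactant. The step has a -1.2 kcal/mol reaction energy between the minima at the two ends of the path, in electronic energy at B3LYP-D3(BJ)/def2-SVP in the gas phase. The same step shows a -4.9 kcal/mol reaction energy between the minima at the two ends of the path, in electronic energy at ωB97M-V/def2-TZVP//B3LYP-D3(BJ)/def2-SVP in the gas phase.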